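Student: the same enamine aldehyde can rearrange in two ways; which bonds decide between them, and how high is each barrier?

Start with what is drawn. The reactant is `C[C:2](C)=[C:1](N)[CH2:5][CH:7]=O`. C2 carries two methyl groups and is joined by a double bond to C1. C1 bears the amino group and is also bonded to the methylene carbon C5. C5 in turn holds the formyl carbon C7. Three carbons in a row, C2, C1 and C5, make up the backbone, and the formyl group hangs on one end of it.

Now the fork. On both paths C5-C7 breaks, and the formyl group needs a new home. On path 1 the whole change is `C[C:2](C)=[C:1](N)[CH2:5][CH:7]=O>>C[C:2]1(C)[C:1](N)([CH:7]=O)[CH2:5]1`. There C1-C7 forms, C5-C2 forms as well, and C1-C2 drops to a single bond. The product `C[C:2]1(C)[CH2:5][C:1]1(N)[CH:7]=O` has a ring of three carbons, with the amino group and the formyl group both on C1. On path 2 the change is `C[C:2](C)=[C:1](N)[CH2:5][CH:7]=O>>C[C:2](C)([CH:7]=O)[C:1](N)=[CH2:5]`. Here C2-C7 forms, C5-C1 rises to a double bond, and C1-C2 drops to a single bond. The product `C=C(N)C(C)(C)C=O` stays an open chain, with the formyl group on the carbon that bears the two methyl groups. On each path the reacting atoms form a ring of four atoms at the transition state.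

What would one say from the structures alone? A forecaster reasoned that on path 2 the formyl group would travel across an allyl-like unit. It reasoned that the amino group on the middle carbon could feed electron density into that unit as the old bond stretched. The forecaster pictured path 1 as a shift to the neighbouring carbon that would have to close a small ring in the same step. It thought that three bonds changing at once, narrow ring angles and the loss of the amino group's conjugation would all add to that barrier. The forecaster expected that path 2 would have the lower barrier, and it guessed a definite size for the gap.

A word on conventions: energies are given in electronic energy at ωB97M-V/def2-TZVP//B3LYP-D3(BJ)/def2-SVP in the gas phase, unless something else is named, and a barrier is counted from the minimum at the reactant end of the path. On the order of the two barriers, the blind forecast that path 2 would have the lower barrier holds: the barrier in electronic energy above the minimum at the reactant end of the path at ωB97M-V/def2-TZVP//B3LYP-D3(BJ)/def2-SVP in the gas phase on path 2, 42.2 kcal/mol, is lower than that on path 1, 66.7 kcal/mol. The blind forecast of 10.0 kcal/mol for the gap by which path 2 would lie below the other, both barriers taken in electronic energy above the minimum at the reactant end of the path at ωB97M-V/def2-TZVP//B3LYP-D3(BJ)/def2-SVP in the gas phase, came out 14.5 kcal/mol too small.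

Next, follow each path to its saddle point. The optimised structure shows C5-C2 at 2.17 Å and C1-C7 at 1.69 Å and C5-C7 at 1.52 Å at the transition state of path 1. To speak of how far bonds have changed we need a definition: by bond order is meant the Wiberg bond order in the IAO basis, at B3LYP-D3(BJ)/def2-SVP. By that measure, the three forming and breaking bonds have made 36% of their change in bond order on average at the transition state of path 1, and the transition state of path 1 is early. As for the sequence among the three bonds, at the transition state of path 1, C5-C2 is less advanced than C1-C7, and at the transition state of path 1, C5-C2 is further along than C5-C7.

Turn to the other saddle point. In the calculation, C2-C7 at the transition state of path 2, 1.86 Å, and C5-C7, 1.85 Å, are about the same. Furthermore, the two forming and breaking bonds have made 50% of their change in bond order on average at the transition state of path 2, and the transition state of path 2 is central.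

How evenly do the bonds change on each path? Set side by side, the synchronicity at the transition state of path 2, 0.85, is larger than that at the transition state of path 1, 0.58.

What about the two product sides? For them, the reaction energy in electronic energy between the minima at the two ends of the path at ωB97M-V/def2-TZVP//B3LYP-D3(BJ)/def2-SVP in the gas phase on path 1, 4.6 kcal/mol, is higher than that on path 2, -1.5 kcal/mol.

That leaves the verdict you asked for. The barrier in electronic energy above the minimum at the reactant end of the path at ωB97M-V/def2-TZVP//B3LYP-D3(BJ)/def2-SVP in the gas phase of path 2 lies 24.5 kcal/mol below that of path 1. On these computed barriers, path 2 is favoured over path 1, of the paths computed.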